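How high is the barrier to the turn about the amide bond in each of two molecules, and how do the two compare? The first drawing, `C(C[C:8](=[O:5])[N:1]([CH2:6][CH2:4]C)[CH2:7][c:2]1[cH:3]ccc([N+]([O-])=O)c1)c1ccc(F)cc1`, is compound P, and the second, `c1ccccc1C1c2c(cccc2)CCC=1/C=[CH:14]/[C:10](=[O:11])[N:9]([CH2:13]C(C)C)[CH2:12]C(C)C`, is compound Q. The step, each time, is a turn about the bond from carbon to nitrogen in a tertiary amide. At the moving part the two drawings share one pattern: a carbonyl carbon bonded to oxygen and to a further carbon, and a nitrogen bonded to that carbonyl carbon and to two methylene carbons. OrbMol v2 (a neural network potential) gave both geometries and energies. In compound P, C8 bears O5 and a saturated chain of two methylene carbons ending in a para-fluorophenyl ring. N1 bears a propyl group through C6 and a nitrobenzyl group through C7, and C7 is bonded to the ring carbon C2, whose neighbour is C3. In compound Q, C10 bears O11 and the alkene carbon C14, and the alkene runs on to a partly saturated ring that is fused to a benzene ring and carries a phenyl group. N9 bears an isobutyl group through C12 and another through C13. The moving parts differ in two ways: the nitrogen of compound P carries unlike substituents while that of compound Q carries a matching pair, and the carbonyl carbon is bonded to a methylene carbon in compound P and to an alkene carbon in compound Q.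

The carbonyl oxygen serves as the reference for the substituents on nitrogen. C6 and C7 of compound P trade places: C6 is on the side of O5 before the turn, C7 after the turn. Before the turn the torsion angle O5-C8-N1-C6 of compound P is about -5°, at the transition state 72°, after the turn about 170°, and the dihedral angle O5-C8-N1-C7 of compound P is about 180° before the turn, -58° in the transition structure and about 0° after the turn. C8-N1 of compound P goes from 1.36 Å before the turn to 1.44 Å at the saddle point and to 1.36 Å after the turn. The total of the bond angles around N1 of compound P reads about 340° in the transition structure, against 360° before the turn and 360° after the turn. At the saddle point C6 and C7 of compound P straddle the carbonyl plane and lean toward O5. Each substituent on nitrogen also holds a further single bond. The dihedral angle C4-C6-N1-C7 of compound P goes from about -105° before the turn to -166° at the transition state and to about -100° after the turn, and a turn about C6-N1 of compound P comes with the motion. The dihedral angle N1-C7-C2-C3 of compound P moves from about -15° through -93° in the transition structure to about -75°, and C7-C2 of compound P turns as well on the way. The measure is gas-phase electronic energy, from the starting minimum. The path from the start to the top amounts to a 19.9 kcal/mol barrier for compound P. Each barrier comes from one starting conformer only. The end of compound P lies at 0.6 kcal/mol against the start, which counts as level. OrbMol v2 was trained to match ωB97M-V/def2-TZVPD.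

The same reference applies in the second drawing, with O11 in the place of O5 and N9 in the place of N1. The side of O11 of compound Q is held by C13 before the turn and by C12 after the turn. At the transition state C10-N9 of compound Q comes to 1.43 Å; it is 1.36 Å before the turn and 1.37 Å after the turn. Each molecule has a single located transition state here, and others may exist. On the carbonyl side, a single bond links C10 to the alkene carbon C14. A turn about C10-C14 of compound Q comes with the motion. The end minus the start of compound Q is 0.3 kcal/mol, too little to call one the lower. The path here takes a climb of 13.4 kcal/mol to the saddle point for compound Q. Compound P has the higher barrier, 6.5 kcal/mol above that of compound Q. Away from the nitrogen, compound P holds a nitro group and a fluorine atom on its rings, and compound Q holds a fused ring system and a phenyl group. These molecules differ in more than the groups next to the axis.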